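Which bonds have to be made and broken in `C[C:8](C)(c1cccc([N+](=O)[O-])c1)[c:2]1[n:4][o:1][c:7](=O)[o:6]1>>C[C:8](C)(c1cccc([N+](=O)[O-])c1)[N:4]=[C:2]=[O:6].O=[C:7]=[O:1]`, and what is each molecule on the two sides?

As drawn, from left to right, this step is a loss of carbon dioxide from a dioxazolone to an isocyanate (the Lossen type).

One bond is new on the product side: C8-N4 forms. Three bonds are gone: C8-C2 breaks, N4-O1 breaks and C7-O6 breaks. Now the molecules that carry these bonds, from the left. The reactant, `C[C:8](C)(c1cccc([N+](=O)[O-])c1)[c:2]1[n:4][o:1][c:7](=O)[o:6]1`, is a single molecule, and its five-membered ring is made of C2, N4, O1, C7 and O6, in that order round the ring. C7 carries a doubly bonded oxygen outside the ring. C2 bears C8, a carbon with no hydrogen on it: C8 carries two methyl groups and a phenyl ring with a nitro group in the meta position. The right side holds two molecules. One, `C[C:8](C)([N:4]=[C:2]=[O:6])c1cccc([N+](=O)[O-])c1`, is the isocyanate: C8 now stands on N4, and the chain runs on from N4 through C2 to O6, with a double bond on each side of C2. The other, `O=[C:7]=[O:1]`, is carbon dioxide, made of C7, O1 and the oxygen that C7 carried outside the ring. C2-O6, drawn single in the ring, rises to a double bond. O1-C7, also drawn single in the ring, rises to a double bond as well.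

Everything here is at B3LYP-D3(BJ)/def2-SVP in the gas phase, the geometries and harmonic frequencies too; the class is one in which one molecule becomes two; both reaction energies are differences between the separate, relaxed molecules of the two sides, product side less reactant side; 298.15 K, every species an ideal gas at 1 atm. The electronic reaction energy of this step, -42.4 kcal/mol, becomes -56.9 kcal/mol in free energy: the correction amounts to -14.5 kcal/mol. One molecule ends as two, so vibration has turned into free motion: the entropy term alone comes to -13.0 kcal/mol; the remaining -1.5 kcal/mol of the correction comes from zero-point energy and thermal enthalpy. Whatever the class, over 8,144 computed steps in which one molecule becomes two, the largest with 24 non-hydrogen atoms, the corrections have their median at -15.1 kcal/mol; -17.1 kcal/mol to -13.3 kcal/mol holds four in five; so a step of no known class is estimated by its electronic reaction energy less 15.1 kcal/mol, with 2.0 kcal/mol as the margin. That margin comes from the steps counted, most of which lose a small molecule, and does not hold for every class: many steps that split a molecule take off about 18 kcal/mol. For the 256 steps counted in this class alone the correction has a median of -14.1 kcal/mol and spans -14.6 kcal/mol to -13.7 kcal/mol in four cases of five; this step lies inside that range. The reaction energy in free energy of a further step of this class is estimated by its electronic reaction energy less 14.1 kcal/mol, the margin being 0.5 kcal/mol, as far as that range reaches from the median; neither margin says how accurate a reaction energy is at this level: each measures the spread of the correction. This step by the coarser rule: -57.5 kcal/mol, against -56.9 kcal/mol from the calculation, a gap of 0.6 kcal/mol, inside that rule's margin of 2.0 kcal/mol. By the class's median, -42.4 kcal/mol less 14.1 kcal/mol, the estimate for this step is -56.5 kcal/mol: a gap of 0.4 kcal/mol to the computed -56.9 kcal/mol, inside the class's margin of 0.5 kcal/mol; of the two the class's rule lands nearer.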